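`c1cc([C@H:9]2[CH:3]=[CH:6][CH2:2][N:1]=[N:7]2)co1>>c1cc(/[CH:9]=[CH:3]/[CH:6]=[CH2:2])co1.[N:7]#[N:1]`

`C[Si](C)(C)C[C@H:9]1[CH:3]=[CH:6][CH2:2][N:1]=[N:7]1>>C[Si](C)(C)C/[CH:9]=[CH:3]/[CH:6]=[CH2:2].[N:1]#[N:7]`

One class holds both reactions shown: taken from left to right as drawn, either one is a retro-Diels-Alder loss of dinitrogen from a 3,6-dihydropyridazine to a diene.

The single change between the two structures is the group on C9: a furan ring bonded through one of its carbons in the 3-furyl member, and a methylene carbon bearing the trimethylsilyl group in the (trimethylsilyl)methyl member. The left-hand side of each reaction is one molecule, a six-membered ring of C9, C3, C6, C2, N1 and N7, with double bonds between C3 and C6 and between N1 and N7. The right-hand side is two molecules: an open-chain diene with the carbon sequence C9, C3, C6, C2, and dinitrogen, made of N1 and N7. In both reactions C9-N7 and C2-N1 break, and the ring is gone. C9-C3 rises to a double bond, as does C6-C2, while C3-C6 drops to a single bond. N1-N7 rises to a triple bond. On the left-hand side the varied group sits directly on C9, an atom that carries the breaking bond to N7. On the right-hand side it sits on the same atom, C9, at the end of the diene opposite C2 and directly on the new double bond to C3. No bond within the group changes.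

Lower means more negative or less positive, and a lower member is named only where the two differ by more than 1.0 kcal/mol; the reaction energies compared are electronic ones, from the single level B3LYP-D3(BJ)/def2-SVP; the four numbers rest on the structures optimised in the gas phase; right-hand side less left-hand side, taken between the separate, relaxed molecules of the two sides: that is either member's reaction energy. For the reaction energy in the gas phase the calculation returns -39.1 kcal/mol for the 3-furyl member and -33.5 kcal/mol for the (trimethylsilyl)methyl member; the 3-furyl member's reaction energy is the lower of the two, by 5.6 kcal/mol. In a conductor-like polarizable continuum model of acetonitrile the reaction energy of the 3-furyl member is -36.7 kcal/mol and that of the (trimethylsilyl)methyl member -31.2 kcal/mol, so that the 3-furyl member lies 5.5 kcal/mol lower. Run the (trimethylsilyl)methyl member's reaction forwards and the 3-furyl member's backwards, on paper: the energy of that exchange is the (trimethylsilyl)methyl member's reaction energy less the 3-furyl member's. On going from the gas phase to the conductor-like model of acetonitrile the reaction energy of the 3-furyl member shifts by +2.4 kcal/mol, the one of the (trimethylsilyl)methyl member by +2.3 kcal/mol; with its sign, the difference is +5.6 kcal/mol before and +5.5 kcal/mol after the change, 0.1 kcal/mol apart. In this class, where 315 pairs of 253 reactions are counted, 0.4 kcal/mol is the median size of a difference's change, 3.2 kcal/mol that of a reaction energy's shift; in eight pairs out of ten the change is 0.8 kcal/mol or less; a lower member is named in the gas phase in 240 pairs; in the conductor-like model of acetonitrile that member stays lower in 221, gives way in 1, and the call is too close in 18; that count includes this pair. Looking ahead to the next pair of this class, take the difference in the conductor-like model of acetonitrile to be its value in the gas phase: within 0.8 kcal/mol of that value eight times out of ten; the ranking is kept in 221 of 240 ranked pairs; one reaction energy alone shifts by 3.2 kcal/mol in the median, at least double the 0.4 kcal/mol of a difference; what is measured is the change of medium, not the error of the continuum model. In this pair the difference changes by 0.1 kcal/mol, within the rule's 0.8 kcal/mol; and the 3-furyl member keeps the lower reaction energy from the gas phase to the conductor-like model of acetonitrile.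

How often such an estimate holds was counted on some computed cases of the class; for further cases it may hold less often.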